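`C[c:6]1[n:7][n:9][cH:3][n:2][n:10]1.O=C/[CH:4]=[CH:5]/C(F)(F)F>>C[C@:6]12[N:7]=[N:9][C@H:3]([N:2]=[N:10]1)[C@H:5](C(F)(F)F)[C@H:4]2C=O`

`C[c:6]1[n:7][n:9][cH:3][n:2][n:10]1.CC/[CH:5]=[CH:4]/C=O>>CC[C@H:5]1[C@H:3]2[N:9]=[N:7][C@:6](C)([N:10]=[N:2]2)[C@@H:4]1C=O`

One class holds both reactions shown: taken from left to right as drawn, either one is a Diels-Alder reaction of an azine with an alkene or allene.

What stays the same: the left-hand side of the trifluoromethyl member and of the ethyl member holds the same tetrazine, a six-membered ring of four nitrogens and two carbons, with a methyl group on C6 and a hydrogen on C3. Beside it stands an alkene, C4-C5, with an aldehyde group on C4. The right-hand side of each member is a single bicyclic molecule. Its bridgeheads are C6 and C3, and three two-atom bridges join them: N7-N9, N10-N2 and C4-C5.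

Reading left to right, the two members make the same changes. C6-C4 forms, and C3-C5 forms, and these are the two new bonds of the right-hand side. No link between two atoms is gone outright; what is gone is the bonding pattern of the ring and the alkene's double bond. C6-N7, C6-N10, N2-C3 and N9-C3 each drop to a single bond. N7-N9 and N10-N2 each rise to a double bond. C4-C5 drops to a single bond.

The one group that is changed sits on C5: a trifluoromethyl group in the trifluoromethyl member, an ethyl group in the ethyl member. On the left-hand side it stands at the other end of the double bond from the aldehyde group, directly on an atom whose bonds change. On the right-hand side it stands on that same atom, now a ring carbon next to the bridgehead C3 and to C4.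

The same structures, those optimised in the gas phase, are used in both media; lower means more negative or less positive, and a lower member is named only where the two differ by more than 1.0 kcal/mol; neither the kind of energy nor the level changes: each number is an electronic reaction energy at B3LYP-D3(BJ)/def2-SVP; one definition serves both members: right-hand side less left-hand side, taken between the separate, relaxed molecules of the two sides.

For the reaction energy in the gas phase the calculation returns -19.9 kcal/mol for the trifluoromethyl member and -16.5 kcal/mol for the ethyl member: the trifluoromethyl member is lower in reaction energy by 3.4 kcal/mol.

In a conductor-like polarizable continuum model of toluene the trifluoromethyl member shows a reaction energy of -18.8 kcal/mol, the ethyl member one of -15.4 kcal/mol, so that the trifluoromethyl member lies 3.4 kcal/mol lower.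

Subtracting the trifluoromethyl member's reaction energy from the ethyl member's gives the energy of a formal exchange: the ethyl member's reaction forwards, the trifluoromethyl member's backwards.

The step from the gas phase to the conductor-like model of toluene changes the reaction energy of the trifluoromethyl member by +1.1 kcal/mol and that of the ethyl member by +1.1 kcal/mol; the difference is +3.4 kcal/mol both times: unchanged to the tenth.

In this class, where 319 pairs of 277 reactions are counted, a pair's difference changes by a median of 0.4 kcal/mol, against 0.9 kcal/mol for a reaction energy alone, both as sizes; in eight pairs out of ten the change is 0.7 kcal/mol or less; a lower member is named in the gas phase in 233 pairs; in the conductor-like model of toluene that member stays lower in 217, gives way in none, and the call is too close in 16; this pair was itself counted for the class.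

Looking ahead to the next pair of this class, carry the difference in the gas phase over unchanged; eight times out of ten the difference in the conductor-like model of toluene lies within 0.7 kcal/mol of that; in 217 of the 233 ranked pairs the lower member stays the same; for a single reaction energy the median shift is 0.9 kcal/mol: at least twice a difference's 0.4 kcal/mol; agreement between the two settings is counted; the accuracy of the continuum model is a separate matter.

The rule holds exactly here: the difference is the same to the tenth at both settings; the trifluoromethyl member stays the lower member, in the gas phase and in the conductor-like model of toluene.

How often such an estimate holds was counted on some computed cases of the class; for further cases it may hold less often.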